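Let us start with what is drawn. In `N#C[C:3]#[N+:6][O-:8]` a cyano group sits on C3, and C3, N6 and O8 run in a line, with the formal plus on N6 and the formal minus on O8. In `CO/[CH:1]=[CH:5]/[N+](=O)[O-]` the methoxy group sits on C1 and the nitro group on C5. The product `CO[C@H:1]1[O:8][N:6]=[C:3](C#N)[C@@H:5]1[N+](=O)[O-]` is a ring of five atoms. C3-C5 forms and O8-C1 forms, C3-N6 drops from a triple to a double bond, and C5-C1 drops to a single bond.

From the structures alone, the forecaster reasoned that the methoxy group should make C5 the nucleophilic carbon and that the nitro group should make C1 the electrophilic one. It reasoned that the cyano group should sharpen C3 as an electrophile and that O8 should stay the nucleophilic end. The forecaster concluded that the pairing would join complementary ends, so the barrier should sit below that of an unactivated case. For the reaction energy, the forecaster argued that trading two pi bonds for two sigma bonds should release much energy, and that lost conjugation in both partners should take a little of it back.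

Now we need a convention: barriers are counted from the separated molecules; unless something else is named they are given in electronic energy, in the gas phase, at ωB97M-V/def2-TZVP//B3LYP-D3(BJ)/def2-SVP. For our saddle point we write down a barrier of 13.7 kcal/mol in electronic energy above the separated molecules at ωB97M-V/def2-TZVP//B3LYP-D3(BJ)/def2-SVP in the gas phase. On the height of the climb, the blind forecast of 9.0 kcal/mol for the barrier in electronic energy above the separated molecules at ωB97M-V/def2-TZVP//B3LYP-D3(BJ)/def2-SVP in the gas phase came out 4.7 kcal/mol too low. The blind forecast of -47.0 kcal/mol for the reaction energy in electronic energy between the separate, relaxed molecules of the two sides at ωB97M-V/def2-TZVP//B3LYP-D3(BJ)/def2-SVP in the gas phase came out exactly right, which counts as a hit.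

Next we walk through the kinds of energy. With the vibrational ground level included, going from electronic energy to electronic energy with zero-point energy at B3LYP-D3(BJ)/def2-SVP in the gas phase moves the barrier, counted from the separated molecules, by 0.4 kcal/mol, which counts as about the same. One step on, going from electronic energy to enthalpy at B3LYP-D3(BJ)/def2-SVP in the gas phase moves the barrier, counted from the separated molecules, by 0.6 kcal/mol, which counts as about the same. Then comes the free energy, where going from electronic energy to free energy (harmonic, 1 atm) at B3LYP-D3(BJ)/def2-SVP in the gas phase raises the barrier, counted from the separated molecules, by 10.3 kcal/mol.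

The treatment of low modes after Grimme gives each vibration an entropy between that of a harmonic oscillator and that of a free rotor, closer to the rotor the softer the vibration, while zero-point energy and enthalpy stay harmonic.

With that treatment, going from electronic energy to free energy (low modes after Grimme, 1 atm) at B3LYP-D3(BJ)/def2-SVP in the gas phase raises the barrier, counted from the separated molecules, by 11.0 kcal/mol. Changing the standard state as well, we arrive at a barrier of 22.9 kcal/mol in free energy (low modes after Grimme, 1 M) above the separated molecules at ωB97M-V/def2-TZVP//B3LYP-D3(BJ)/def2-SVP in the gas phase.

Now the same geometries at other levels: with the saddle point and the minima on both sides kept as optimised at B3LYP-D3(BJ)/def2-SVP, the barrier in electronic energy above the separated molecules in the gas phase comes to 10.1 kcal/mol at B3LYP-D3(BJ)/def2-SVP, 14.7 kcal/mol at B3LYP/6-31G(d), 12.5 kcal/mol at B3LYP-D3(BJ)/def2-TZVP, 17.3 kcal/mol at M06-2X/def2-TZVP and 13.7 kcal/mol at ωB97M-V/def2-TZVP. Against the geometry's own level, in electronic energy in the gas phase, the change from B3LYP-D3(BJ)/def2-SVP to M06-2X/def2-TZVP//B3LYP-D3(BJ)/def2-SVP raises the barrier, counted from the separated molecules, by 7.1 kcal/mol.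

The media come at the end of our board. For acetonitrile, going from the gas phase to the SMD (solvation model based on density) continuum model of acetonitrile at B3LYP-D3(BJ)/def2-SVP, in electronic energy, moves the barrier, counted from the separated molecules, by 1.0 kcal/mol, which counts as about the same. For toluene, going from the gas phase to the SMD (solvation model based on density) continuum model of toluene at B3LYP-D3(BJ)/def2-SVP, in electronic energy, raises the barrier, counted from the separated molecules, by 1.5 kcal/mol.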